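I look for the bonds to make and to undo in `C/[CH:2]=[N:4]\[N:3]=[CH:7]/N>>C[CH:2]1[N:4]=[N:3][CH:7]1N`. C7-C2 is the new bond. C7-N3 drops to a single bond. N3-N4 rises to a double bond. C2-N4 drops to a single bond. I read the chain once more to be sure of the atoms. C2 carries the methyl group, C7 carries the amino group, and the chain runs C2, N4, N3, C7. The two ends of that chain are the atoms that join. So C7-C2 closes a four-membered ring, and the product holds C2, N4, N3 and C7 in that ring. The double bond of the product lies between the two nitrogens. The drawn structures give me no more than that.

At the saddle point the reacting atoms form a ring of four atoms. I take that saddle point and the minima on both sides as optimised at B3LYP-D3(BJ)/def2-SVP. Each other level is a single point on those structures. Three questions stay open. How high is the barrier for this ring closure? How far does that number differ from one level to the next? And what of the reaction energy?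

I fix the convention before any energy: the level is B3LYP-D3(BJ)/def2-SVP in the gas phase and the energies are given in electronic energy, unless something else is named; a barrier is counted from the minimum at the reactant end of the path. The calculation starts me off with a barrier in electronic energy above the minimum at the reactant end of the path at B3LYP-D3(BJ)/def2-SVP in the gas phase that comes to 71.9 kcal/mol. I take the first single point, and it returns a barrier in electronic energy above the minimum at the reactant end of the path at M06-2X/def2-TZVP//B3LYP-D3(BJ)/def2-SVP in the gas phase that comes to 73.0 kcal/mol. The second single point yields a barrier in electronic energy above the minimum at the reactant end of the path at ωB97M-V/def2-TZVP//B3LYP-D3(BJ)/def2-SVP in the gas phase that comes to 70.4 kcal/mol.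

Now I turn to the two ends of the path. For the ring closure I start with a reaction energy of 27.6 kcal/mol in electronic energy between the minima at the two ends of the path at B3LYP-D3(BJ)/def2-SVP in the gas phase. The first single point brings a reaction energy of 23.4 kcal/mol in electronic energy between the minima at the two ends of the path at M06-2X/def2-TZVP//B3LYP-D3(BJ)/def2-SVP in the gas phase. The second single point brings a reaction energy of 20.3 kcal/mol in electronic energy between the minima at the two ends of the path at ωB97M-V/def2-TZVP//B3LYP-D3(BJ)/def2-SVP in the gas phase.

Last I set each single point beside the geometry's own level, keeping the same order. Set against B3LYP-D3(BJ)/def2-SVP, M06-2X/def2-TZVP//B3LYP-D3(BJ)/def2-SVP raises the barrier, counted from the minimum at the reactant end of the path, by 1.1 kcal/mol, both in electronic energy in the gas phase. For the second single point, set against B3LYP-D3(BJ)/def2-SVP, ωB97M-V/def2-TZVP//B3LYP-D3(BJ)/def2-SVP lowers the barrier, counted from the minimum at the reactant end of the path, by 1.5 kcal/mol, both in electronic energy in the gas phase.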